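`C[N-:8][N+:2]#[C:6]c1ccc(F)cc1.CCO[C:5]#[CH:4]>>CCO[c:5]1[c:6](-c2ccc(F)cc2)[n:2][n:8](C)[cH:4]1`

`C[N-:8][N+:2]#[C:6]c1ccc(F)cc1.COC[C:5]#[CH:4]>>COC[c:5]1[c:6](-c2ccc(F)cc2)[n:2][n:8](C)[cH:4]1`

Read from left to right, both reactions drawn here are of one class: each is a 1,3-dipolar cycloaddition of a nitrile imine to an alkyne.

The single change between the two structures is the group on C5 of the alkyne: an ethoxy group in the ethoxy member, a methoxymethyl group in the methoxymethyl member. In the ethoxy member an oxygen is bonded straight to C5; in the methoxymethyl member a methylene carbon stands between C5 and the oxygen. The nitrile imine is the same molecule in both reactions. It has a methyl group on N8, the central nitrogen N2 bonded to N8, and C6 at the other end, triple-bonded to N2 and carrying a para-fluorophenyl ring. In the alkyne, C5 is triple-bonded to C4, and C4 is the terminal carbon with its hydrogen. Two bonds form in each reaction, C6-C5 and N8-C4, and none breaks as drawn. The changed group sits directly on C5, an atom that gains a bond. C6-N2 and C5-C4, both drawn triple in the reactants, are ring bonds in the products. Each product is a pyrazole, a ring of five atoms in the order N8, N2, C6, C5, C4. N8 keeps its methyl group, C6 its para-fluorophenyl ring and C4 its hydrogen, and C5 carries the changed group.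

A gap is called only where it is larger than 1.0 kcal/mol; electronic energy and the gas phase apply to every barrier here; either member's barrier starts from the separated molecules; no structure is optimised anew for either level: the geometries are those of B3LYP-D3(BJ)/def2-SVP.

The barriers at B3LYP-D3(BJ)/def2-SVP are 3.2 kcal/mol for the ethoxy member and 2.7 kcal/mol for the methoxymethyl member; at 0.5 kcal/mol apart the two are too close to call.

For the ethoxy member the barrier at B3LYP-D3(BJ)/def2-TZVP is 6.2 kcal/mol, for the methoxymethyl member it is 5.1 kcal/mol; between the two lies a gap of 1.1 kcal/mol, the methoxymethyl member being the lower.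

The change from B3LYP-D3(BJ)/def2-SVP to B3LYP-D3(BJ)/def2-TZVP moves the ethoxy member's barrier by +3.0 kcal/mol and the methoxymethyl member's by +2.4 kcal/mol; the gap between the two, counted as the methoxymethyl member's barrier less the ethoxy member's, changes from -0.5 kcal/mol to -1.1 kcal/mol, by 0.6 kcal/mol.

Taking the counted pairs of the class together, 35 pairs of 56 reactions, a barrier's move has a median size of 2.4 kcal/mol, a gap's move one of 0.3 kcal/mol, and eight of ten gaps move by no more than 0.7 kcal/mol; where the gap is called at B3LYP-D3(BJ)/def2-SVP, in 20 pairs, the order holds at B3LYP-D3(BJ)/def2-TZVP in 16, turns in none and is too close to call in 4; this pair is among those counted.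

When a further pair of the class is taken up, the estimate of the gap at B3LYP-D3(BJ)/def2-TZVP is the gap at B3LYP-D3(BJ)/def2-SVP, to within 0.7 kcal/mol in eight cases of ten; a single barrier is another matter: its median move, 2.4 kcal/mol, is at least twice the gap's, 0.3 kcal/mol; none of these numbers says how accurate either level is.

Worked on this pair: a move of 0.6 kcal/mol, within the allowance of 0.7 kcal/mol; at B3LYP-D3(BJ)/def2-SVP the two are too close to call; at B3LYP-D3(BJ)/def2-TZVP the methoxymethyl member has the lower barrier.

How often such an estimate holds was counted on some computed cases of the class; for further cases it may hold less often.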